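In `[CH:7]#[N+:2][NH-:9].C[Si](C)(C)C[C:6]#[CH:4]>>C[Si](C)(C)C[c:6]1[nH:9][n:2][cH:7][cH:4]1`, one carbon substituent sits on the reacting atoms: a methylene carbon on C6, and that methylene carbon bears a trimethylsilyl group; the other reacting atoms bear hydrogen or no substituent at all. The step drawn here, read from left to right, is a 1,3-dipolar cycloaddition of a nitrile imine to an alkyne. The nitrile imine is a chain of three atoms, C7, N2 and N9. C7 is a terminal carbon with one hydrogen, joined to N2 by a triple bond. N2 bears the formal positive charge and no hydrogen. N9 bears one hydrogen and the formal negative charge, and a single bond joins it to N2. The alkyne is a terminal one: C4 bears one hydrogen, C6 bears the methylene carbon, and a triple bond joins C4 and C6. The silicon atom stands one atom away from C6, with the methylene carbon between them, and carries three methyl groups. It lies outside the set of reacting atoms, and none of its bonds changes.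

Two bonds form. C7-C4 joins the carbon end of the nitrile imine to the terminal carbon of the alkyne. N9-C6 joins the nitrogen end of the nitrile imine to the substituted carbon of the alkyne. The triple bonds C7-N2 and C4-C6 each give way to a ring bond. At the saddle point, the reacting atoms C7, N2, N9, C6 and C4 form a ring of five atoms. The product is a five-membered ring of three carbons and two adjacent nitrogens, free of formal charges, in which the methylene group stands on C6, next to the hydrogen-bearing N9.

Counted from the separated molecules; in this class two molecules meet at the saddle point; all at B3LYP-D3(BJ)/def2-SVP in the gas phase, the geometries and harmonic frequencies too. Added here is the change in zero-point energy, the energy that a molecule's vibrations keep even at absolute zero. This reaction's barrier: 6.2 kcal/mol in electronic energy, 7.3 kcal/mol with zero-point energy; the correction is +1.1 kcal/mol. In the 108 reactions counted for this class the median correction is +0.8 kcal/mol, four in five from +0.5 kcal/mol to +1.1 kcal/mol. For a further reaction of the class: its electronic barrier plus 0.8 kcal/mol, margin 0.3 kcal/mol: enough in at least four of five counted reactions. 6.2 kcal/mol plus 0.8 kcal/mol makes 7.0 kcal/mol; computed: 7.3 kcal/mol; the gap, 0.3 kcal/mol, lies inside the margin.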